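The bonds to be made and broken in this case, named by their atom labels, are read from the reaction as drawn: `C/[N+:3]([CH2-:7])=[CH:1]\[C:4](C)=O.CS[C:9]#[CH:2]>>CS[C:9]1=[CH:2][CH2:7][N:3](C)[C@@H:1]1[C:4](C)=O`. As drawn, from left to right, this step is a 1,3-dipolar cycloaddition of an azomethine ylide to an alkyne. The left side holds two molecules. The ylide `[CH2-:7]/[N+:3](C)=[CH:1]/[C:4](C)=O` is an open chain with a formal positive charge on N3 and a formal negative charge on its methylene end, C7, which bears two hydrogens. N3 also carries a methyl group and a double bond to C1, and C1 carries one hydrogen and the acetyl group, attached through C4. The alkyne `[CH:2]#[C:9]SC` has a methylthio group on C9, and its other triple-bonded carbon, C2, bears a hydrogen. The right side holds one molecule, `CS[C:9]1=[CH:2][CH2:7][N:3](C)[C@@H:1]1[C:4](C)=O`, a five-membered ring of C1, C9, C2, C7 and N3 with no formal charges. Two bonds form, C1-C9 and C7-C2, each joining a carbon of the ylide to a carbon of the alkyne. No bond breaks as drawn. C9-C2 drops to a double bond, and the double bond from N3 to C1 appears as a single bond in the product. C1, now bonded to its hydrogen, C4, N3 and C9, is a stereocentre, drawn with one configuration. The comparison is of electronic energies in the gas phase; the two levels differ in how the energy is computed, not in the structures: the geometries are those of B3LYP-D3(BJ)/def2-SVP; each reaction energy is taken between the separate, relaxed molecules of the two sides. From B3LYP-D3(BJ)/def2-SVP to ωB97M-V/def2-TZVP this step's reaction energy goes from -74.1 kcal/mol to -76.9 kcal/mol, a shift of -2.8 kcal/mol. In this class, with 482 steps counted, the median shift is -3.8 kcal/mol and eight of ten fall between -5.5 kcal/mol and -1.4 kcal/mol; this step, one of those counted, lies inside that span. On a further step of the class, the reaction energy at ωB97M-V/def2-TZVP is estimated as the one at B3LYP-D3(BJ)/def2-SVP less 3.8 kcal/mol, allowing 2.4 kcal/mol (how far that span reaches from its median); that margin is on the change of level alone. Applied to this step, the rule turns -74.1 kcal/mol into -77.9 kcal/mol (less 3.8 kcal/mol), where ωB97M-V/def2-TZVP gives -76.9 kcal/mol, a gap of 1.0 kcal/mol, inside the margin.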